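Note to self, this step bond by bond, in `N#CC[S:9](=O)CC#N.O=[N+]([O-])c1cccc([C:2](=[O:6])[O:7][OH:3])c1>>N#CC[S:9](=O)(CC#N)=[O:3].O=[N+]([O-])c1cccc([C:2]([OH:6])=[O:7])c1`: S9-O3 forms, H3-O6 forms, O3-H3 breaks and O3-O7 breaks. That makes two bonds to form and two to break. Reading the labels: in the peracid, O3 is the terminal oxygen of the peroxide unit. It holds H3 and is joined to O7, and O7 is bonded to C2, the carbon that also carries the doubly bonded O6. On the product side, O3 is the new oxygen on S9, and the former H3 stands on O6. C2-O6 drops to a single bond. O7-C2 rises to a double bond. The cyano groups, the nitro group and the benzene ring stay as drawn. The step drawn here, read from left to right, is an oxidation of a sulfoxide to a sulfone by a peracid. The barrier is computed for the neutral sulfoxide and the neutral peracid in the gas phase, so it gives no rate, and this step alone does not show how a sulfoxide compares with its sulfide.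

The saddle point and the minima on both sides were optimised at B3LYP-D3(BJ)/def2-SVP in gas phase, and every other level in these notes is a single point on those geometries. What I want to pin down: how high is the barrier at each level? What reaction energy does each level give? How far does each level stand from the geometry's own level?

One convention to keep in mind: what follows is electronic energy at B3LYP-D3(BJ)/def2-SVP in the gas phase, with each barrier counted from the separated molecules, wherever nothing else is named. Start with the geometry's own level. The optimised saddle point has a barrier of 10.9 kcal/mol in electronic energy above the separated molecules at B3LYP-D3(BJ)/def2-SVP in the gas phase. The first single point on those geometries gives a barrier of 15.7 kcal/mol in electronic energy above the separated molecules at B3LYP/def2-SVP//B3LYP-D3(BJ)/def2-SVP in the gas phase. The next three levels share one functional and differ in basis set. Of these, the first gives a barrier of 21.4 kcal/mol in electronic energy above the separated molecules at ωB97X-D/def2-SVP//B3LYP-D3(BJ)/def2-SVP in the gas phase. The second gives a barrier of 21.4 kcal/mol in electronic energy above the separated molecules at ωB97X-D/6-311+G(d,p)//B3LYP-D3(BJ)/def2-SVP in the gas phase. The third gives a barrier of 22.1 kcal/mol in electronic energy above the separated molecules at ωB97X-D/def2-TZVP//B3LYP-D3(BJ)/def2-SVP in the gas phase.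

Now the reaction energies, with the levels in the same order. The reference entry is a reaction energy that comes to -50.6 kcal/mol in electronic energy between the separate, relaxed molecules of the two sides at B3LYP-D3(BJ)/def2-SVP in the gas phase. Next comes a reaction energy that comes to -49.6 kcal/mol in electronic energy between the separate, relaxed molecules of the two sides at B3LYP/def2-SVP//B3LYP-D3(BJ)/def2-SVP in the gas phase. Then there is a reaction energy that comes to -55.1 kcal/mol in electronic energy between the separate, relaxed molecules of the two sides at ωB97X-D/def2-SVP//B3LYP-D3(BJ)/def2-SVP in the gas phase. The entry after that is a reaction energy that comes to -55.0 kcal/mol in electronic energy between the separate, relaxed molecules of the two sides at ωB97X-D/6-311+G(d,p)//B3LYP-D3(BJ)/def2-SVP in the gas phase. The series closes with a reaction energy that comes to -69.4 kcal/mol in electronic energy between the separate, relaxed molecules of the two sides at ωB97X-D/def2-TZVP//B3LYP-D3(BJ)/def2-SVP in the gas phase.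

Now the shifts in the barrier, again in that order. For the first single point, going from B3LYP-D3(BJ)/def2-SVP to B3LYP/def2-SVP//B3LYP-D3(BJ)/def2-SVP, in electronic energy in the gas phase, raises the barrier, counted from the separated molecules, by 4.8 kcal/mol. For the next one, going from B3LYP-D3(BJ)/def2-SVP to ωB97X-D/def2-SVP//B3LYP-D3(BJ)/def2-SVP, in electronic energy in the gas phase, raises the barrier, counted from the separated molecules, by 10.5 kcal/mol. For the one after that, going from B3LYP-D3(BJ)/def2-SVP to ωB97X-D/6-311+G(d,p)//B3LYP-D3(BJ)/def2-SVP, in electronic energy in the gas phase, raises the barrier, counted from the separated molecules, by 10.5 kcal/mol. And for the remaining one, going from B3LYP-D3(BJ)/def2-SVP to ωB97X-D/def2-TZVP//B3LYP-D3(BJ)/def2-SVP, in electronic energy in the gas phase, raises the barrier, counted from the separated molecules, by 11.2 kcal/mol.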